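Notes to self on one saddle point and its several barriers. The ring in which the bonds change has five atoms, and the labelled reaction names them: `C/[N+:1]([O-:7])=[CH:8]/c1cccs1.C[C:9]#[CH:2]>>C[N:1]1[O:7][C:9](C)=[CH:2][C@@H:8]1c1cccs1`. The step drawn here, read from left to right, is a 1,3-dipolar cycloaddition of a nitrone to an alkyne.

Reading the left side: C8 carries the thiophene ring and one hydrogen, and it is double-bonded to N1. N1 carries a methyl group and O7, with a formal plus charge on N1 and a formal minus charge on O7. In the other partner, C2 is the terminal carbon of the triple bond and C9 is the carbon bearing the methyl group. C8 and O7 are the outer atoms of the chain C8, N1, O7, so each of them can reach one carbon of the triple bond.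

Reading the right side: two bonds form, C8-C2 and O7-C9. C8-N1 drops to a single bond. C2 and C9 stay joined by a double bond in the product. The formal charges are gone, and C8 is now a stereocentre.

Open questions. How high is the saddle point above the complex? Is that height one number, or does it move with the level of theory? And where does the step end?

Convention for these notes: unless something else is named, an energy here is an electronic energy at ωB97M-V/def2-TZVP on geometries from B3LYP-D3(BJ)/def2-SVP in the gas phase and a barrier is counted from the complex of the two partners. For this saddle point, the calculation arrives at a barrier that comes to 23.0 kcal/mol above the complex of the two partners, in electronic energy at ωB97M-V/def2-TZVP//B3LYP-D3(BJ)/def2-SVP in the gas phase.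

Now the same structures across the levels: on the geometries optimised at B3LYP-D3(BJ)/def2-SVP, the saddle point's and those of the minima on both sides, the barrier in electronic energy above the complex of the two partners in the gas phase comes to 21.4 kcal/mol at B3LYP-D3(BJ)/def2-SVP, 23.6 kcal/mol at M06-2X/6-311+G(d,p), 19.3 kcal/mol at PBE0-D3(BJ)/def2-SVP, 25.1 kcal/mol at ωB97X-D/6-311+G(d,p) and 23.0 kcal/mol at ωB97M-V/def2-TZVP.

Next, each shift against the level that produced the geometries. With B3LYP-D3(BJ)/def2-SVP as the reference, M06-2X/6-311+G(d,p)//B3LYP-D3(BJ)/def2-SVP gives a barrier, counted from the complex of the two partners, that is 2.2 kcal/mol higher, in electronic energy in the gas phase. Likewise, with B3LYP-D3(BJ)/def2-SVP as the reference, PBE0-D3(BJ)/def2-SVP//B3LYP-D3(BJ)/def2-SVP gives a barrier, counted from the complex of the two partners, that is 2.1 kcal/mol lower, in electronic energy in the gas phase. And for the last of the three, with B3LYP-D3(BJ)/def2-SVP as the reference, ωB97X-D/6-311+G(d,p)//B3LYP-D3(BJ)/def2-SVP gives a barrier, counted from the complex of the two partners, that is 3.7 kcal/mol higher, in electronic energy in the gas phase.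

The path ends at the closed five-membered ring of `CC1=C[C@H](c2cccs2)N(C)O1`. The step has a reaction energy of -33.3 kcal/mol between the minima at the two ends of the path, in electronic energy at B3LYP-D3(BJ)/def2-SVP in the gas phase. It also has a reaction energy of -38.5 kcal/mol between the minima at the two ends of the path, in electronic energy at ωB97M-V/def2-TZVP//B3LYP-D3(BJ)/def2-SVP in the gas phase.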